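Let us begin at the reactant end of the path, with the structure in front of you: `CC(=O)c1ccc([C:6]#[N+:10][CH-:5]/[CH:8]=[CH:1]\[CH3:4])cc1`. Take the atoms in turn. C6 is the nitrile carbon. It carries a benzene ring with an acetyl group at the opposite ring position, and a triple bond joins it to N10, which bears the formal positive charge. N10 is bonded to C5, which bears the formal negative charge. From C5 the chain runs on to C8, a double bond joins C8 to C1, and the chain ends in the methyl carbon C4, whose three hydrogens include H4.

Now set the two sides next to each other: `CC(=O)c1ccc([C:6]#[N+:10][CH-:5]/[CH:8]=[CH:1]\[CH3:4])cc1>>CC(=O)c1ccc(/[CH:6]=[N:10]/[CH:5]=[CH:8]\[CH:1]=[CH2:4])cc1`. The step drawn here, read from left to right, is a [1,6] shift of hydrogen from a methyl group, cis to the dipole on the far carbon of the vinyl group, to the nitrile carbon of a C-vinyl nitrile ylide, giving a 2-azatriene. Count along the chain from C4 through C1, C8, C5 and N10 to C6 and you reach six atoms in all. On the right-hand side, C6 carries the former H4 and a double bond to N10, C4 is a methylene end, and the two formal charges are gone.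

Read the changes off the drawing. H4-C6 forms and H4-C4 breaks. C4-C1 rises to a double bond, C8-C5 rises to a double bond, and C1-C8 drops to a single bond. N10-C6 drops to a double bond.

You need two conventions for what comes next. Energies are given in electronic energy at B3LYP-D3(BJ)/def2-SVP in the gas phase and a barrier is counted from the minimum at the reactant end of the path, unless something else is named. By bond order is meant the Wiberg bond order in the IAO basis.

Now keep your eye on H4 and its two neighbours, C4 and C6. Once 3% of the stretch of the path in which the bonds change lies behind, the electronic energy at B3LYP-D3(BJ)/def2-SVP in the gas phase has come to 4.1 kcal/mol above the minimum at the reactant end of the path; H4-C6 measures 2.10 Å (bond order 0.05), H4-C4 measures 1.11 Å (0.90).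

Where does the transition state lie? The transition state is reached at 59% of the stretch of the path in which the bonds change.

How high does it stand? The climb comes out as a barrier of 10.2 kcal/mol above the minimum at the reactant end of the path, in electronic energy at B3LYP-D3(BJ)/def2-SVP in the gas phase. Beside it stands a barrier of 11.2 kcal/mol above the minimum at the reactant end of the path, in electronic energy at ωB97M-V/def2-TZVP//B3LYP-D3(BJ)/def2-SVP in the gas phase.

How far have the two bonds to H4 changed at that saddle point? The two forming and breaking bonds have made 41% of their change in bond order at the transition state, on average: by that measure (under 40% early, over 60% late) it is central; where it lies on the way, in per cent of the stretch, is another measure.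

The path has a single stage.

Now take the other side of the transition state and look again at H4, C4 and C6. Once 75% of the stretch of the path in which the bonds change lies behind, the electronic energy at B3LYP-D3(BJ)/def2-SVP in the gas phase has come to 2.0 kcal/mol above the minimum at the reactant end of the path; H4-C6 measures 1.15 Å (bond order 0.75), H4-C4 measures 1.63 Å (0.17).

Note that the point at 75% of that stretch is not the path's end: its energy stands 20.8 kcal/mol above the minimum at the product end of the path. The calculation gives a reaction energy of -18.8 kcal/mol between the minima at the two ends of the path, in electronic energy at B3LYP-D3(BJ)/def2-SVP in the gas phase.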